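Which bonds have to be made, and which have to change, in `O=[C:1]=[CH:2]Br.C1CO[CH:5]=[CH:6]C1>>O=[C:1]1[C@@H:2](Br)[C@@H:6]2CCCO[C@H:5]12`? Two bonds form: C2-C6 and C1-C5. Two others change their order: C2-C1 drops to a single bond, and C5-C6 drops to a single bond. No bond breaks outright, so every atom of both partners ends up in the one product.

Now take the partners in turn. The left one, `O=[C:1]=[CH:2]Br`, is a ketene. C1 is its central carbon, double-bonded to oxygen on one side and to C2 on the other, and C2 carries one hydrogen and the bromine. The right one, `[CH:6]1=[CH:5]OCCC1`, is a six-membered ring with one oxygen in it and one carbon-carbon double bond, the one between C5 and C6. C5 stands directly on the ring oxygen. C6 stands on a methylene group, the start of the three-carbon chain that leads round to that oxygen.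

Which atom meets which? The labels tell you: C1 is joined to C5, the carbon on the ring oxygen, and C2 is joined to C6. You can read this pairing off `O=[C:1]1[C@@H:2](Br)[C@@H:6]2CCCO[C@H:5]12`, where the bromine-bearing carbon C2 stands next to C6 and the carbonyl carbon C1 stands next to C5. The product carries a four-membered ring, running C1, C2, C6, C5 and back to C1, fused to the six-membered ring. C1 keeps its double bond to oxygen, so the new ring is a cyclobutanone.

Now count the hydrogens on the labelled carbons: C1 has none, and C2, C5 and C6 have one each, on both sides of the arrow. No hydrogen moves. As drawn, the product has three stereocentres, at C2, C5 and C6.

How high is the barrier on the way to this product?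

Energies are electronic, at B3LYP-D3(BJ)/def2-SVP; the barrier is counted from the complex of the two partners; each number in a solvent rests on single points at the gas-phase geometries and is set against the gas phase; 0.5 kcal/mol or less counts as about the same. For this step the calculation finds a barrier of 26.6 kcal/mol in the gas phase. In acetonitrile the conductor-like model lowers the barrier by 5.7 kcal/mol and SMD lowers it by 6.2 kcal/mol. In toluene the conductor-like model lowers the barrier by 2.9 kcal/mol and SMD lowers it by 3.1 kcal/mol. Of the two solvents in the conductor-like model, acetonitrile gives the lower barrier, by 2.8 kcal/mol. The charges are IAO charges. The labelled atoms are C1 and C2 of the ketene and C5 and C6 of the ring double bond, the four carbons at which C2-C6 and C1-C5 form while C2-C1 and C5-C6 each drop to a single bond. At the transition state the labelled atoms bear 0.39 e less charge, signs aside, than at the reactant end of the path. Of every 100 steps computed alike whose labelled atoms bear over 0.10 e less charge, signs aside, at the transition state, acetonitrile in the conductor-like model lowers the barrier in 31, leaves it about the same in 36 and raises it in 33: this step is one of the 31 with the lower barrier; in SMD acetonitrile lowers this step's barrier.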